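How high is the barrier in `c1(ccc2c(cccc2)c1)-c1c2c(cc(s2)C[N:2](CC(O)=O)CCC[CH2:6][Br:9])ccc1>>c1c(C[N+:2]2(CC(=O)O)[CH2:6]CCC2)sc2c1cccc2-c1ccc2ccccc2c1.[Br-:9]`, and how long are N2-C6 and C6-Br9 at the transition state?

Let us take it slowly. Start with what a forecaster would think on first seeing these structures: a neutral molecule would turn into a separated ion pair, and in the gas phase that separation of charge should be costly. In kind, the step is a cyclisation in which an amine expels bromide from its own chain. In the reactant, C6 carries the bromine on a four-carbon chain attached to N2. N2-C6 forms and C6-Br9 breaks. The main product holds a five-membered ring around a positively charged nitrogen, and bromide is the second product.

The forecaster then weighed what should ease the cost. The forecaster reasoned that bromide is a good leaving group with a weak carbon-halogen bond. It thought that the cation and anion should stay close, and that their attraction should offset much of the charge separation. It also judged that the carboxylic acid and the polarisable benzothiophene and naphthalene units might help stabilise the departing bromide. Against all that, the acid should reduce the nucleophilicity of the nitrogen a little. The forecaster also expected a somewhat bent attack angle, since the ring should prevent a perfectly linear approach. Since charge separation should be so costly in the gas phase, the forecaster expected a late transition state. It expected the carbon-bromine bond to be stretched beyond its normal length and the forming nitrogen-carbon bond to be fairly short.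

Now to the calculation. A neural network potential named OrbMol v2 gave energies and structures. For everything below, barriers count from the minimum at the start of the path, as gas-phase electronic energy. Closing this ring comes with a 27.4 kcal/mol barrier. The blind guess of 25.0 kcal/mol for the barrier lies 2.4 kcal/mol under the calculated value. For the step as a whole, the calculation finds a reaction energy of 11.0 kcal/mol from one end of the path to the other, where the products remain together as an ion pair. The path started from one starting conformer.

Next, the bond that breaks. The optimised structures give C6-Br9 at 1.95 Å at the path's start, against a C6-Br9 distance of 2.54 Å at the saddle point. The guess of 2.60 Å for C6-Br9 is 0.06 Å longer than the calculated value. Wiberg bond orders are those of GFN2-xTB. On that scale the computation finds a bond order of 0.51 for C6-Br9 at the saddle, beside a bond order of 0.36 for N2-C6. That leaves the new bond, where the computed structures have N2-C6 of length 1.53 Å at the path's end, against an N2-C6 distance of 1.99 Å at the saddle. The forecast of 2.05 Å for N2-C6 is 0.06 Å longer than the calculated value. The potential imitates ωB97M-V in def2-TZVPD. The uphill reaction energy belongs to the gas phase. A polar solvent stabilises the ammonium and bromide ions, and there such a ring closure runs downhill.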